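The groups at the reacting atoms can be read straight off `C[C:7]#[N+:5][CH-:8][C:4](F)=[CH2:9]>>C[C:7]1=[N:5][CH:8]=[C:4](F)[CH2:9]1`. As drawn, from left to right, this step is a 1,5-electrocyclisation of a C-vinyl nitrile ylide. C7 carries a methyl group and is triple-bonded to N5, and N5 bears the formal positive charge. N5 is joined by a single bond to C8, which holds one hydrogen and the formal negative charge, so the two charged atoms are direct neighbours. C8 is attached to C4, which carries a fluorine atom and a double bond to C9. C9 is a methylene end with two hydrogens. The reacting atoms run in a chain, C7, N5, C8, C4, C9, and its two ends are C7 and C9. The methyl group therefore sits directly on one of the two ends, while the fluorine atom sits one atom in from the other end. C8 bears a hydrogen and nothing else beyond its chain neighbours.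

The one bond that must form is C7-C9, which joins the two ends of the chain. In the same step, C7-N5 drops from a triple to a double bond, C4-C9 drops to a single bond, and C8-C4 rises to a double bond. No hydrogen moves and no atom leaves, so reactant and product are isomers. The new bond closes a neutral five-membered ring of four carbons and one nitrogen, and both formal charges are gone. In that ring C7 has the methyl group, C8 its hydrogen, C4 the fluorine atom and C9 its two hydrogens, while N5 bears no substituent. Electronic energies in the gas phase, barriers from the reactant at its lowest located minimum; both levels on geometries from B3LYP-D3(BJ)/def2-SVP. The barrier of this step: 16.9 kcal/mol at B3LYP/def2-SVP; 15.2 kcal/mol at B3LYP-D3(BJ)/def2-SVP; the move, -1.7 kcal/mol. For that change the class's median is -0.8 kcal/mol over 39 steps computed alike; eight of ten lie between -1.5 kcal/mol and -0.2 kcal/mol; this step lies under the lower end of that span. The barrier at B3LYP/def2-SVP with the class's median added came within 0.7 kcal/mol of the barrier at B3LYP-D3(BJ)/def2-SVP in eight of ten or more of these steps: allow for as much on a next step of the class. This step's own sum, 16.1 kcal/mol, misses its barrier at B3LYP-D3(BJ)/def2-SVP by 0.9 kcal/mol: more than the allowance; with nothing added the two barriers lie 1.7 kcal/mol apart; this step is itself among the 39 steps counted.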